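Notes to self: start with what hangs on the reacting carbons. `O=[C:7]=[CH2:6]` is the plain ketene: C6 is a bare methylene end with two hydrogens, and C7 is the central carbon, double-bonded to C6 and to its oxygen. `C[Si](C)(C)[CH:9]=[C:8]=O` is a ketene too: C9 is the end carbon and carries one hydrogen and a trimethylsilyl group, with the silicon bonded straight to C9, and C8 is the central carbon, double-bonded to C9 and to its oxygen. So the silicon group sits directly on a reacting atom. The whole step as drawn: `O=[C:7]=[CH2:6].C[Si](C)(C)[CH:9]=[C:8]=O>>C[Si](C)(C)[C@@H:9]1[C:7](=O)[CH2:6][C:8]1=O`. As drawn, from left to right, this step is a [2+2] cycloaddition of two ketenes to a cyclobutane-1,3-dione.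

Each ketene brings both of its cumulated carbons, which makes four reacting carbons. Two bonds form. C6-C8 is one new bond: the methylene end of `[CH2:6]=[C:7]=O` joins the central carbon of the silicon-bearing molecule. C7-C9 is the other new bond: the central carbon of `[CH2:6]=[C:7]=O` joins the silicon-bearing end carbon. Note the pairing: each new bond links a central carbon to an end carbon of the other molecule. C6-C7 drops to a single bond, and C9-C8 drops to a single bond. Nothing breaks outright, and both oxygens stay double-bonded to their carbons.

The product `C[Si](C)(C)[CH:9]1[C:7](=O)[CH2:6][C:8]1=O` has a new four-membered carbon ring. C7 and C8 are now ketone carbons, separated by C6 on one side and C9 on the other; C6 is a ring methylene, and C9 bears the hydrogen and the trimethylsilyl group.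

The geometries come from B3LYP-D3(BJ)/def2-SVP; the barriers, electronic energies in the gas phase, count from the separated molecules. This step's barrier is 28.2 kcal/mol at M06-2X/def2-TZVP and 27.0 kcal/mol at ωB97M-V/def2-TZVP: it moves by -1.2 kcal/mol. The 99 steps of its class computed alike show -0.4 kcal/mol in the median for that change, eight of ten between -1.3 kcal/mol and +0.2 kcal/mol: this step lies inside that span. The class's median move, -0.4 kcal/mol, is small: what counts on a next step of this class computed alike is the allowance: the barrier at M06-2X/def2-TZVP with the median added came within 0.9 kcal/mol of the barrier at ωB97M-V/def2-TZVP in eight of ten or more of these steps. For this step too the sum came within the allowance: 27.8 kcal/mol, 0.8 kcal/mol from its barrier at ωB97M-V/def2-TZVP; with nothing added the two barriers lie 1.2 kcal/mol apart; this step is one of the 99 steps counted.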